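`FC(F)(F)[C:9]#[N+:2][S-:5].CC(=O)[C:8]#[CH:1]`

Two bonds have to be made in this step, C9-C1 and S5-C8, and the reaction as drawn is `FC(F)(F)[C:9]#[N+:2][S-:5].CC(=O)[C:8]#[CH:1]>>CC(=O)[c:8]1[s:5][n:2][c:9](C(F)(F)F)[cH:1]1`. No bond is drawn as broken outright. C9-N2 and C1-C8 are present on both sides: each is a triple bond on the left and a ring bond on the right.

The step drawn here, read from left to right, is a 1,3-dipolar cycloaddition of a nitrile sulfide to an alkyne.

Take the partners atom by atom. In the nitrile sulfide, C9 carries the trifluoromethyl group and is joined to N2, which bears the formal positive charge, and S5 stands at the end of the chain with the formal negative charge. In the alkyne, C8 carries the acetyl group, and C1 is the carbon that bears hydrogen. S5 and C9 are the two ends of the nitrile sulfide, and C8 and C1 are the two carbons of the triple bond. The new bonds link these ends crosswise in one definite way: C9 goes to C1, and S5 goes to C8. The product as drawn holds a five-membered ring. In that ring C9 keeps the trifluoromethyl group and C8 keeps the acetyl group.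

The path from the reactant end to the product end now has to be followed, and its numbers need a common footing. Throughout, unless something else is named, an energy here is an electronic energy at B3LYP-D3(BJ)/def2-SVP in the gas phase, and a barrier is counted from the complex of the two partners. As for the bonds, bond orders are Wiberg bond orders in the IAO basis and charges are IAO charges.

Where does the transition state lie? The transition state comes at 22% of the stretch of the path in which the bonds change. For the atom pairs C9 with C1 and S5 with C8, at 22% of the stretch of the path in which the bonds change the electronic energy at B3LYP-D3(BJ)/def2-SVP in the gas phase is 7.8 kcal/mol above the complex of the two partners, with C9-C1 at 2.47 Å (bond order 0.17), S5-C8 at 2.73 Å (0.17).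

How high is the barrier of this step? The calculation gives a barrier of 7.8 kcal/mol in electronic energy above the complex of the two partners at B3LYP-D3(BJ)/def2-SVP in the gas phase. Beside it stands a barrier of 10.2 kcal/mol in electronic energy above the complex of the two partners at ωB97M-V/def2-TZVP//B3LYP-D3(BJ)/def2-SVP in the gas phase.

How far have the bond changes come at the transition state? Judged by how far the bond changes have come, the transition state is early.

The path runs in one stage.

What do C9-C1 and S5-C8 look like at the middle of the stretch? At 50% of the stretch of the path in which the bonds change the electronic energy at B3LYP-D3(BJ)/def2-SVP in the gas phase is 4.7 kcal/mol below the complex of the two partners, with C9-C1 at 2.03 Å (bond order 0.62), S5-C8 at 2.44 Å (0.55).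

The point at 50% of that stretch is not the path's end: its energy stands 83.0 kcal/mol above the minimum at the product end of the path. The calculation gives a reaction energy of -87.7 kcal/mol in electronic energy between the minima at the two ends of the path at B3LYP-D3(BJ)/def2-SVP in the gas phase. With the geometries unchanged, a better level, ωB97M-V/def2-TZVP, gives this step a reaction energy of -96.4 kcal/mol.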